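Let us take this slowly, and read the groups on the board: `COC(=O)C[C:3]#[N+:4][S-:9].FC(F)(F)[C:6]#[N:5]>>COC(=O)C[c:3]1[n:4][s:9][c:6](C(F)(F)F)[n:5]1`. Take the left-hand molecule. A methyl ester stands at one end of it, the ester carbon is joined to a methylene group, and that methylene group is attached to C3. C3 is triply bonded to N4, which bears a formal positive charge, and N4 is joined to S9, which bears a formal negative charge. No hydrogen stands on any of these three atoms. The other molecule has a trifluoromethyl group attached to C6, and C6 is triply bonded to N5.

Now we look to the right of the arrow. C3 is bonded to N5 there, and S9 is bonded to C6. Two bonds form, C3-N5 and S9-C6, and each joins an atom of one molecule to an atom of the other. C3 and S9 are the outer atoms of the three-atom chain, and C6 and N5 are the two atoms of the other molecule's triple bond. The ester chain stays on C3 and the trifluoromethyl group stays on C6. N4 and S9 stay bonded to each other, and so do C3 and N4, and N5 and C6. The molecule on the right of the arrow holds a five-membered ring. Going round it we meet C3, N4, S9, C6, N5 and come back to C3.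

As drawn, from left to right, this step is a 1,3-dipolar cycloaddition of a nitrile sulfide to a cyano group.

We fix our terms at this point. Unless something else is named, barriers are counted from the complex of the two partners and given in electronic energy, in the gas phase, at B3LYP-D3(BJ)/def2-SVP. By bond order is meant the Wiberg bond order in the IAO basis.

We look at C3-N5 and S9-C6. 25% of the way along the stretch of the path in which the bonds change, the electronic energy at B3LYP-D3(BJ)/def2-SVP in the gas phase lies 6.0 kcal/mol above the complex of the two partners; C3-N5 measures 2.29 Å (bond order 0.15), S9-C6 measures 2.57 Å (0.24).

Where does the transition state lie? 32% of the stretch of the path in which the bonds change lies before the transition state.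

How high does it stand? The calculation finds a 6.3 kcal/mol barrier at B3LYP-D3(BJ)/def2-SVP in the gas phase, in electronic energy, above the complex of the two partners. Beside it we write a 7.5 kcal/mol barrier at ωB97M-V/def2-TZVP//B3LYP-D3(BJ)/def2-SVP in the gas phase, in electronic energy, above the complex of the two partners.

How far have the two forming bonds come at the transition state? At the transition state the two forming bonds stand, on average, at 20% of their change in bond order; under 40% counts as early and over 60% as late, so it is early; the per cent of the stretch measures something else, the place on the way.

The path runs in one stage.

Back to C3-N5 and S9-C6 on the board. 99% of the way along the stretch of the path in which the bonds change, the electronic energy at B3LYP-D3(BJ)/def2-SVP in the gas phase lies 44.9 kcal/mol below the complex of the two partners; C3-N5 measures 1.40 Å (bond order 1.19), S9-C6 measures 1.83 Å (1.10).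

At 99% of that stretch the path is not yet at its end: the energy there lies 7.6 kcal/mol above the minimum at the product end of the path. The step comes out with a reaction energy of -52.5 kcal/mol at B3LYP-D3(BJ)/def2-SVP in the gas phase, in electronic energy, between the minima at the two ends of the path.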